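`C[C@:2]12C[C@H](Sc3ccccc3)[C@H:1]([N:5]=[N:9]1)[N:8]=[N:4]2`

C2 carries a methyl group and C1 a hydrogen, and these two carbons are the bridgeheads of a bicyclic skeleton. Next to C1 stands the carbon that bears the phenylthio group, and next to C2 stands a methylene group. Two azo bridges also join the bridgeheads: one runs through N4 and N8, the other through N9 and N5.

What do these structures become? The step as drawn is `C[C@:2]12C[C@H](Sc3ccccc3)[C@H:1]([N:5]=[N:9]1)[N:8]=[N:4]2>>C[C:2]1=[N:9][N:5]=[CH:1][C@@H](Sc2ccccc2)C1.[N:8]#[N:4]`.

As drawn, from left to right, this step is a retro-Diels-Alder loss of dinitrogen from the bicyclic adduct of an azine and an alkene.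

Which bonds are touched? C2-N4 and N8-C1 break, and N4 and N8 leave as dinitrogen. C2-N9 and C1-N5 rise to double bonds, while N5-N9 drops to a single bond. The product keeps a six-membered ring that holds the methylene group and the sulfur-bearing carbon.

What should such a step cost? The forecaster reasoned that the rigid bicyclic skeleton and the weak carbon-nitrogen bonds should make the loss easy. It also argued that the growing azine conjugation should ease the saddle point. The forecaster reasoned that the strong triple bond of dinitrogen and the new conjugated azine should release a great deal of energy.

How high is the barrier, then? What follows is electronic energy at ωB97M-V/def2-TZVP on geometries from B3LYP-D3(BJ)/def2-SVP in the gas phase wherever nothing else is named, with each barrier counted from the reactant at its lowest located minimum. For the bare climb, the calculation finds a barrier of 11.3 kcal/mol in electronic energy above the reactant at its lowest located minimum at ωB97M-V/def2-TZVP//B3LYP-D3(BJ)/def2-SVP in the gas phase. The blind forecast of 17.0 kcal/mol for the barrier in electronic energy above the reactant at its lowest located minimum at ωB97M-V/def2-TZVP//B3LYP-D3(BJ)/def2-SVP in the gas phase lies 5.7 kcal/mol over the calculated value.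

What happens to that figure with other kinds of energy? Zero-point energy brings a barrier of 9.6 kcal/mol in electronic energy with zero-point energy above the reactant at its lowest located minimum at ωB97M-V/def2-TZVP//B3LYP-D3(BJ)/def2-SVP in the gas phase. Enthalpy comes to a barrier of 9.8 kcal/mol in enthalpy above the reactant at its lowest located minimum at ωB97M-V/def2-TZVP//B3LYP-D3(BJ)/def2-SVP in the gas phase. The harmonic free energy stands at a barrier of 9.3 kcal/mol in free energy (harmonic, 1 atm) above the reactant at its lowest located minimum at ωB97M-V/def2-TZVP//B3LYP-D3(BJ)/def2-SVP in the gas phase.

The treatment of low modes after Grimme places each vibration's entropy between that of a harmonic oscillator and that of a free rotor, nearer the rotor the softer the vibration, and it keeps zero-point energy and enthalpy harmonic. With that treatment the computed climb is a barrier of 9.3 kcal/mol in free energy (low modes after Grimme, 1 atm) above the reactant at its lowest located minimum at ωB97M-V/def2-TZVP//B3LYP-D3(BJ)/def2-SVP in the gas phase. The other standard state comes with a barrier of 9.3 kcal/mol in free energy (low modes after Grimme, 1 M) above the reactant at its lowest located minimum at ωB97M-V/def2-TZVP//B3LYP-D3(BJ)/def2-SVP in the gas phase.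

From where is the climb counted? The minimum at the reactant end of the path is a starting point of its own. Counted from there, the calculation has a barrier of 11.3 kcal/mol in electronic energy above the minimum at the reactant end of the path at ωB97M-V/def2-TZVP//B3LYP-D3(BJ)/def2-SVP in the gas phase.

Where does the step lead? The path ends with a -39.7 kcal/mol reaction energy in electronic energy between the minima at the two ends of the path at ωB97M-V/def2-TZVP//B3LYP-D3(BJ)/def2-SVP in the gas phase. The geometry method alone yields a -38.0 kcal/mol reaction energy in electronic energy between the minima at the two ends of the path at B3LYP-D3(BJ)/def2-SVP in the gas phase. The separated products show a -37.9 kcal/mol reaction energy in electronic energy between the separate, relaxed molecules of the two sides at ωB97M-V/def2-TZVP//B3LYP-D3(BJ)/def2-SVP in the gas phase. The blind forecast of -46.0 kcal/mol for the reaction energy in electronic energy between the separate, relaxed molecules of the two sides at ωB97M-V/def2-TZVP//B3LYP-D3(BJ)/def2-SVP in the gas phase lies 8.1 kcal/mol under the calculated value.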